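Two bond changes define this step: in `C1C[C:3](=[O+:8][O-:1])C1>>C1C[C:3]2(C1)[O:1][O:8]2`, C3-O1 forms and C3-O8 drops to a single bond. The reactant, `[O-:1][O+:8]=[C:3]1CCC1`, is a four-membered carbon ring in which C3 carries a chain of two oxygens. C3 is joined by a double bond to O8, and O8 by a single bond to O1. As drawn, O8 bears a formal positive charge and O1 a formal negative one, and the molecule is neutral overall. The three other ring carbons are methylene groups, and none of their bonds is among those that change. One molecule enters the step and one leaves it.

Now count the neighbours. C3 has three bonded neighbours in the reactant, two ring carbons and O8, and it has four in the product, where O1 joins them. O1 has one neighbour in the reactant and two in the product. O8 has two on each side. The oxygen-oxygen bond is a single bond in both drawn structures, and it stays in place through the step. In electron bookkeeping, a lone pair on O1 becomes the new bond to C3, and the other pair of the C3-O8 double bond becomes a lone pair on O8, which removes both formal charges. The product, `C1CC2(C1)OO2`, is a spiro compound: a three-membered ring of one carbon and two oxygens shares its carbon with the original four-membered ring. The shared atom is the only carbon with oxygen attached. How high is the barrier between these two minima?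

No structure was relaxed in a solvent: each number there rests on single points at the gas-phase geometries and is set against the gas phase; energies are electronic, at B3LYP-D3(BJ)/def2-SVP, the barrier counted from the minimum at the reactant end of the path; 0.5 kcal/mol or less counts as about the same. The calculation finds a barrier of 19.6 kcal/mol in the gas phase. O8 stays bonded to O1 in both drawn structures. In the conductor-like model acetonitrile raises the barrier by 0.3 kcal/mol and toluene raises it by 0.1 kcal/mol: both count as about the same as in the gas phase. In SMD acetonitrile raises the barrier by 0.1 kcal/mol and toluene leaves it unchanged to the tenth of a kcal/mol: both count as about the same as in the gas phase. C3 remains in the four-membered ring on both sides of the step. For each solvent the two continuum models, the conductor-like one and SMD, give barriers within 0.5 kcal/mol of each other. By charge is meant the IAO charge. The labelled atoms are the ring carbon C3 and the two oxygens O1 and O8, and the bonds that change at them are C3-O1, which forms, and C3-O8, which drops to a single bond. At the transition state the labelled atoms bear 0.18 e more charge, signs aside, than at the reactant end of the path. Of every 100 steps computed alike whose labelled atoms bear over 0.10 e more charge, signs aside, at the transition state, acetonitrile in the conductor-like model lowers the barrier in 62, leaves it about the same in 21 and raises it in 17: this step is one of the 21 with about the same barrier; in SMD acetonitrile leaves this step's barrier about the same.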